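Two bonds have to break in `COC(=O)[C@@H:3]1[CH2:9][N:4]1[N:5]=O>>COC(=O)[CH:3]=[CH2:9].O=[N+:5]=[N-:4]`: C3-N4 and C9-N4. The reactant `COC(=O)[C@@H:3]1[CH2:9][N:4]1[N:5]=O` is a three-membered ring with a nitroso group on its nitrogen and an ester group on one ring carbon. C3 carries the ester group, C9 is the methylene end, and N5 is the nitroso nitrogen attached to N4. On the product side stand `[CH2:9]=[CH:3]C(=O)OC` and `[N-:4]=[N+:5]=O`. C3-C9 rises to a double bond, and N4-N5 rises to a double bond. As drawn, from left to right, this step is a cheletropic loss of nitrous oxide from an N-nitrosoaziridine. The transition state is s-cis: the oxygen of the carbonyl group on C3 stands on the same side of its bond to C3 as the forming double bond C3-C9. How high is the saddle point between these two sides? And when one figure is quoted as the barrier, which kind of energy does it belong to, and from which zero is it counted?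

Unless something else is named, an energy here is an electronic energy at ωB97M-V/def2-TZVP on geometries from B3LYP-D3(BJ)/def2-SVP in the gas phase, and a barrier is counted from the reactant at its lowest located minimum. The bare starting figure for this step is a barrier in electronic energy above the reactant at its lowest located minimum at ωB97M-V/def2-TZVP//B3LYP-D3(BJ)/def2-SVP in the gas phase that comes to 32.0 kcal/mol. Zero-point energy is the next term, and with it the step has a barrier in electronic energy with zero-point energy above the reactant at its lowest located minimum at ωB97M-V/def2-TZVP//B3LYP-D3(BJ)/def2-SVP in the gas phase that comes to 30.2 kcal/mol. Written as a shift, going from electronic energy to electronic energy with zero-point energy at B3LYP-D3(BJ)/def2-SVP in the gas phase lowers the barrier, counted from the reactant at its lowest located minimum, by 1.8 kcal/mol. Enthalpy comes after that, and the same saddle point carries a barrier in enthalpy above the reactant at its lowest located minimum at ωB97M-V/def2-TZVP//B3LYP-D3(BJ)/def2-SVP in the gas phase that comes to 30.4 kcal/mol. As a shift, going from electronic energy to enthalpy at B3LYP-D3(BJ)/def2-SVP in the gas phase lowers the barrier, counted from the reactant at its lowest located minimum, by 1.6 kcal/mol. The free energy is the next kind, and the calculation assigns the step a barrier in free energy (harmonic, 1 atm) above the reactant at its lowest located minimum at ωB97M-V/def2-TZVP//B3LYP-D3(BJ)/def2-SVP in the gas phase that comes to 29.7 kcal/mol. In the form of a shift, going from electronic energy to free energy (harmonic, 1 atm) at B3LYP-D3(BJ)/def2-SVP in the gas phase lowers the barrier, counted from the reactant at its lowest located minimum, by 2.3 kcal/mol. The treatment of the low modes is a further choice, and it yields a barrier in free energy (low modes after Grimme, 1 atm) above the reactant at its lowest located minimum at ωB97M-V/def2-TZVP//B3LYP-D3(BJ)/def2-SVP in the gas phase that comes to 30.0 kcal/mol. Once more as a shift, going from electronic energy to free energy (low modes after Grimme, 1 atm) at B3LYP-D3(BJ)/def2-SVP in the gas phase lowers the barrier, counted from the reactant at its lowest located minimum, by 2.0 kcal/mol.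

The standard state remains. For dissolved species, the standard state is the reference concentration at which each species is taken to be present when its free energy is stated. On that scale the harmonic treatment shows a barrier in free energy (harmonic, 1 M) above the reactant at its lowest located minimum at ωB97M-V/def2-TZVP//B3LYP-D3(BJ)/def2-SVP in the gas phase that comes to 29.7 kcal/mol, and the low-mode treatment shows a barrier in free energy (low modes after Grimme, 1 M) above the reactant at its lowest located minimum at ωB97M-V/def2-TZVP//B3LYP-D3(BJ)/def2-SVP in the gas phase that comes to 30.0 kcal/mol.

From where is all this counted? The left side of the reaction holds one molecule alone. The end of the path is a starting point of its own, and from it the step has a barrier in electronic energy above the minimum at the reactant end of the path at ωB97M-V/def2-TZVP//B3LYP-D3(BJ)/def2-SVP in the gas phase that comes to 32.0 kcal/mol.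

Where does the step lead? The step shows a reaction energy in electronic energy between the minima at the two ends of the path at ωB97M-V/def2-TZVP//B3LYP-D3(BJ)/def2-SVP in the gas phase that comes to -27.9 kcal/mol. The calculation adds a reaction energy in electronic energy between the minima at the two ends of the path at B3LYP-D3(BJ)/def2-SVP in the gas phase that comes to -30.7 kcal/mol.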